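Two to make, two to break in `C=C(C)[C:8](C[CH:2](N)[CH2:1][CH3:5])=[O:7]>>C=C(C)[C:8]1([OH:7])C[CH:2]1N.[CH2:5]=[CH2:1]`: C2-C8 and O7-H5 form, C2-C1 and C5-H5 break. C2 carries the amino group, C8 is the carbonyl carbon, and one methylene links them, so C2-C8 closes a three-membered ring. The ethyl arm on C2 comes off as `[CH2:5]=[CH2:1]`: C1 and C5 stay bonded to each other, and C1-C5 rises to a double bond. H5 passes from C5 to O7, and C8-O7 drops to a single bond, which leaves a hydroxyl group on C8 in `C=C(C)[C:8]1([OH:7])C[CH:2]1N`. The carbon-carbon double bond beside C8 stays as drawn on both sides.

At the saddle point the reacting atoms form a ring of six atoms: C2, C1, C5, H5, O7 and C8. The saddle point and the minima on both sides were optimised at B3LYP-D3(BJ)/def2-SVP in gas phase, and every other level here is a single point on those structures.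

Open questions for these notes: how high is the barrier for this one step, how far does the number differ from level to level, and what reaction energy goes with each?

Convention: energies are given in electronic energy at B3LYP-D3(BJ)/def2-SVP in the gas phase, unless something else is named, and a barrier is counted from the minimum at the reactant end of the path.

Start with the level of the geometry, where the step has an 81.5 kcal/mol barrier in electronic energy above the minimum at the reactant end of the path at B3LYP-D3(BJ)/def2-SVP in the gas phase. Between its two ends the path has a reaction energy in electronic energy between the minima at the two ends of the path at B3LYP-D3(BJ)/def2-SVP in the gas phase that comes to 51.8 kcal/mol.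

Now the first single point, on the same structures. The step comes out with an 89.2 kcal/mol barrier in electronic energy above the minimum at the reactant end of the path at M06-2X/def2-TZVP//B3LYP-D3(BJ)/def2-SVP in the gas phase. For the two ends, the calculation has a reaction energy in electronic energy between the minima at the two ends of the path at M06-2X/def2-TZVP//B3LYP-D3(BJ)/def2-SVP in the gas phase that comes to 45.1 kcal/mol. Against the geometry's own level, going from B3LYP-D3(BJ)/def2-SVP to M06-2X/def2-TZVP//B3LYP-D3(BJ)/def2-SVP, in electronic energy in the gas phase, raises the barrier, counted from the minimum at the reactant end of the path, by 7.7 kcal/mol.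

Then the second single point. Here the step has a 92.9 kcal/mol barrier in electronic energy above the minimum at the reactant end of the path at ωB97M-V/def2-TZVP//B3LYP-D3(BJ)/def2-SVP in the gas phase. The two ends come with a reaction energy in electronic energy between the minima at the two ends of the path at ωB97M-V/def2-TZVP//B3LYP-D3(BJ)/def2-SVP in the gas phase that comes to 47.7 kcal/mol. Set against the geometry's own level again, going from B3LYP-D3(BJ)/def2-SVP to ωB97M-V/def2-TZVP//B3LYP-D3(BJ)/def2-SVP, in electronic energy in the gas phase, raises the barrier, counted from the minimum at the reactant end of the path, by 11.4 kcal/mol.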